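Seeing `c1(F)ccc2[nH:1][c:4](=[O:3])c(cc2c1)-c1nc2CCN(Cc2[nH]1)C(c1ccncc1)=O.[OH2:5]>>[OH:3][c:4]1c(cc2c([n:1]1)ccc(F)c2)-c1[nH]c2c(CCN(C(c3ccncc3)=O)C2)n1.[OH2:5]`, the forecaster thought of the single water as a bridge across the ring amide. The forecaster had the drawings, the bonds that change, the method and what was asked, and no number. What happens here is a proton shift from a nitrogen to the oxygen of the carbonyl group beside it, with water carrying the proton.

On the left of the drawn reaction, N1 carries H1, O3 is the carbonyl oxygen on C4, and the water oxygen O5 carries H5. On the right, O3 carries the former H5, O5 carries the former H1, and N1 bears no hydrogen. O3-H5 and H1-O5 form, while N1-H1 and H5-O5 break. C4-O3 drops to a single bond as drawn.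

The forecaster reasoned that the bridge would allow much straighter proton paths than a direct shift across the amide. It expected the barrier to be well under the unassisted value. The forecaster thought that a cost would remain, since charge should separate along the relay. The forecaster expected the step to be somewhat uphill, since the ring amide should be well stabilized, and that would add a little to the barrier. The imidazole on the carbon beside C4 was thought to polarize the carbonyl, which should slightly help O3 accept a proton. The remote fluorine should have little effect. The forecaster concluded with a single figure for the barrier.

Turning to the saddle point, the forecaster pictured H1 near the midpoint between N1 and O5. It reasoned that oxygen would hold a proton more tightly and would give a shorter bond at a given degree of transfer. It expected H1-O5 to be somewhat shorter than N1-H1, and it guessed a figure for each.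

OrbMol v2 (a neural network potential) gave both energies and geometries. The potential mimics ωB97M-V with def2-TZVPD. The electronic energies were corrected by a small network trained on like steps at the potential's target DFT level. The scale is gas-phase electronic energy, from the complex of both partners.

For this step the calculation returns a barrier that comes to 18.2 kcal/mol. The blind guess of 17.0 kcal/mol for the barrier proved 1.2 kcal/mol too low. The step also carries a 6.5 kcal/mol reaction energy, between the path's two minima, the products lying together as one complex. The start is one located arrangement of the partners, in one conformer, which need not be the lowest.

The geometry comes next. Take H5, the proton that the water gives up. Its bond to the water oxygen shows H5-O5 at 0.98 Å in the path's first minimum and an H5-O5 distance of 1.25 Å at the saddle. On the carbonyl side there is an O3-H5 distance of 0.99 Å at the product end of the path and an O3-H5 distance of 1.18 Å at the saddle point.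

GFN2-xTB supplied the Wiberg bond orders. Around H5 the calculation gives an O3-H5 bond order of 0.45 in the transition structure and an H5-O5 bond order of 0.39. The carbonyl bond carries a C4-O3 bond order of 1.29. Around H1 there are an H1-O5 bond order of 0.45 and an N1-H1 bond order of 0.43.

The bond from nitrogen to H1 shows N1-H1 measuring 1.02 Å in the path's first minimum and an N1-H1 distance of 1.27 Å in the transition state. The forecast of 1.30 Å for N1-H1 ended up 0.03 Å too long. For the bond from H1 to the water oxygen, the optimised structures have H1-O5 at 0.98 Å at the product end of the path and an H1-O5 distance of 1.23 Å in the transition structure. The guess of 1.24 Å for H1-O5 proved 0.01 Å too long. The electronic energies include no zero-point energy, while a hydrogen moves in this step. The drawing leaves out a hydrogen bond from a hydrogen on nitrogen that stays on its atom to O3, present at all three points.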